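What do I quote as the barrier of this step, when one saddle point can carry several numbers?

Let us start from the drawing: `C[c:9]1[n:2][cH:11][cH:7][n:1][n:3]1.CN(C)/[CH:8]=[CH:6]/C=O>>CN(C)[C@@H:8]1[C@H:7]2[CH:11]=[N:2][C@:9](C)([N:3]=[N:1]2)[C@H:6]1C=O`. In the ring, C9 carries the methyl group and sits between N2 and N3. C7 carries a hydrogen and sits between C11 and N1. In the open-chain partner, C8 carries the dimethylamino group and C6 carries the carbonyl group. C9-C6 and C7-C8 form. In the product, N3-N1 and N2-C11 are drawn as double bonds, and C8-C6 has dropped from a double to a single bond.

The step drawn here, read from left to right, is a Diels-Alder reaction of an azine with an alkene.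

The forecaster reasoned that the dimethylamino group on C8 would make this alkene a reactive partner for an electron-poor ring. It expected the carbonyl group on C6 to damp that donation. The methyl group on C9 should add a small cost, and the ring should have to bend out of its plane. The forecaster judged that trading two pi bonds for two sigma bonds would outweigh the lost ring stabilisation and the lost push-pull conjugation. It expected the step to run downhill.

One convention governs what comes next: energies are given in electronic energy at ωB97M-V/def2-TZVP//B3LYP-D3(BJ)/def2-SVP in the gas phase, unless something else is named, and a barrier is counted from the separated molecules. On this convention the saddle point gives a 22.5 kcal/mol barrier in electronic energy above the separated molecules at ωB97M-V/def2-TZVP//B3LYP-D3(BJ)/def2-SVP in the gas phase. The blind forecast of 17.0 kcal/mol for the barrier in electronic energy above the separated molecules at ωB97M-V/def2-TZVP//B3LYP-D3(BJ)/def2-SVP in the gas phase was 5.5 kcal/mol too low.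

That figure is one choice of energy among several. Zero-point energy is the vibrational energy that a molecule keeps even at absolute zero. The next kind of energy gives a 24.1 kcal/mol barrier in electronic energy with zero-point energy above the separated molecules at ωB97M-V/def2-TZVP//B3LYP-D3(BJ)/def2-SVP in the gas phase. Enthalpy comes next, with a 23.1 kcal/mol barrier in enthalpy above the separated molecules at ωB97M-V/def2-TZVP//B3LYP-D3(BJ)/def2-SVP in the gas phase. The free-energy count with harmonic modes brings a 39.0 kcal/mol barrier in free energy (harmonic, 1 atm) above the separated molecules at ωB97M-V/def2-TZVP//B3LYP-D3(BJ)/def2-SVP in the gas phase. The low-mode treatment yields a 39.0 kcal/mol barrier in free energy (low modes after Grimme, 1 atm) above the separated molecules at ωB97M-V/def2-TZVP//B3LYP-D3(BJ)/def2-SVP in the gas phase. A change of standard state yields a 37.1 kcal/mol barrier in free energy (harmonic, 1 M) above the separated molecules at ωB97M-V/def2-TZVP//B3LYP-D3(BJ)/def2-SVP in the gas phase. With both changes in place, the figure is a 37.1 kcal/mol barrier in free energy (low modes after Grimme, 1 M) above the separated molecules at ωB97M-V/def2-TZVP//B3LYP-D3(BJ)/def2-SVP in the gas phase.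

So far the count has begun at the separated molecules. The two partners also form a complex at the start of the path, and that minimum is a zero of its own. From the complex, the calculation has a 32.2 kcal/mol barrier in electronic energy above the complex of the two partners at ωB97M-V/def2-TZVP//B3LYP-D3(BJ)/def2-SVP in the gas phase. The free-energy count comes to a 36.9 kcal/mol barrier in free energy (harmonic, 1 M) above the complex of the two partners at ωB97M-V/def2-TZVP//B3LYP-D3(BJ)/def2-SVP in the gas phase.

The distance between the two zeros has its own figure. Counted from the complex of the two partners the barrier in electronic energy at B3LYP-D3(BJ)/def2-SVP in the gas phase is 12.1 kcal/mol higher than counted from the separated molecules. Keep basis-set superposition in mind: with a double-zeta basis, partners that sit close use each other's basis functions, so the complex and the saddle point both come out a few kcal/mol too low relative to the separated molecules.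

Where does the step lead?

The step shows a reaction energy in electronic energy between the separate, relaxed molecules of the two sides at ωB97M-V/def2-TZVP//B3LYP-D3(BJ)/def2-SVP in the gas phase that comes to -2.6 kcal/mol. The blind forecast of -22.0 kcal/mol for the reaction energy in electronic energy between the separate, relaxed molecules of the two sides at ωB97M-V/def2-TZVP//B3LYP-D3(BJ)/def2-SVP in the gas phase was 19.4 kcal/mol too low. The path shows a reaction energy in electronic energy between the minima at the two ends of the path at ωB97M-V/def2-TZVP//B3LYP-D3(BJ)/def2-SVP in the gas phase that comes to 7.1 kcal/mol. It also shows a reaction energy in electronic energy between the minima at the two ends of the path at B3LYP-D3(BJ)/def2-SVP in the gas phase that comes to 16.2 kcal/mol.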